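`N#[C:1]/[C:2](N)=[CH:3]\[OH:9]`

The ring in which the bonds change has four atoms at the saddle point, C1, C2, C3 and O9, in the step `N#[C:1]/[C:2](N)=[CH:3]\[OH:9]>>N[C:2]#[CH:3].N#[C:1][OH:9]`. Sorted by what happens to the bonds, this step stands with steps that start from one molecule, from a public data set, recomputed at one level, in which likewise a carbon-oxygen bond forms, a carbon-carbon bond breaks, a carbon-oxygen bond breaks and a carbon-carbon double bond becomes a triple bond. For the class it counts which bonds change and which of them share an atom, nothing else in the molecule; no member has more than 10 non-hydrogen atoms. The reactant `N#[C:1]/[C:2](N)=[CH:3]\[OH:9]` is an enol built on the double bond C2-C3. C2 carries an amino group and a cyano group, and the carbon of that cyano group is C1, which holds a triple bond to its nitrogen. C3 carries one hydrogen and a hydroxyl group, whose oxygen is O9. As drawn, the cyano and hydroxyl groups stand on the same side of the double bond. O9 and C1 share no bond in the reactant; each is attached to one end of the double bond, O9 to C3 and C1 to C2. The O9-C1 bond forms in this step. The C2-C1 bond breaks, which takes the cyano group off C2, and the C3-O9 bond breaks, which takes the hydroxyl group off C3. The one molecule becomes two. In `[CH:3]#[C:2]N`, aminoacetylene, a new triple bond joins C2, which bears the amino group, to C3, which bears the hydrogen. In `N#[C:1][OH:9]`, cyanic acid, the new bond links C1 to O9, and C1 bears the nitrogen and the hydroxyl oxygen. The two barriers are taken from the minimum at the reactant end of the path; one level serves throughout, B3LYP-D3(BJ)/def2-SVP, for geometries and harmonic frequencies too; free energies are for an ideal gas at 1 atm, 298.15 K; in this class one molecule passes through the saddle point. Three terms lead from the electronic barrier to the free energy of activation: zero-point energy, thermal enthalpy, and minus the temperature times the entropy, each as a change. The electronic barrier of this step, 85.6 kcal/mol, becomes 83.0 kcal/mol in free energy: the correction amounts to -2.6 kcal/mol. 78 steps of the class are counted: their median correction is -3.0 kcal/mol, and four of five run from -4.5 kcal/mol to -2.0 kcal/mol; this step's correction lies inside that range. A margin of 1.5 kcal/mol around the electronic barrier less 3.0 kcal/mol took in at least four in five of these steps: keep it for a further step. 85.6 kcal/mol less 3.0 kcal/mol leaves 82.6 kcal/mol; computed: 83.0 kcal/mol; the gap, 0.4 kcal/mol, lies inside the margin.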